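`O=[CH:2][NH:5][CH:7]=O`

Two formyl groups share one nitrogen in the reactant: C2 and C7 each carry a doubly bonded oxygen and a hydrogen, and N5, which stands between them, carries a hydrogen of its own. The hydrogen on C7 is H7, and across the nitrogen from C7 lies C2, the carbon of the other formyl group. The step as drawn is `O=[CH:2][NH:5][CH:7]=O>>O=[CH2:2].O=[C:7]=[NH:5]`. Setting the two sides against each other gives the bond changes. H7 moves from C7 to C2, so C7-H7 breaks and C2-H7 forms. N5-C2 breaks in the same step, which releases C2 with its oxygen and its two hydrogens as `[CH2:2]=O`. C7-N5, single as drawn in the reactant, rises to a double bond, and the remaining fragment is `[NH:5]=[C:7]=O`, with C7 between its oxygen and N5. At the saddle point the reacting atoms C2, N5, C7 and H7 form a ring of four atoms.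

The saddle point and the minima on both sides were optimised at B3LYP-D3(BJ)/def2-SVP in the gas phase; every other level is a single point on those geometries. Two questions are open. How high is the barrier for this reorganisation at the level of the optimisation? And how far does that number differ from level to level? Barriers are counted from the minimum at the reactant end of the path; unless something else is named they are given in electronic energy, in the gas phase, at B3LYP-D3(BJ)/def2-SVP. For the transfer of H7 and the cleavage of N5-C2, the calculation gives a barrier of 72.1 kcal/mol in electronic energy above the minimum at the reactant end of the path at B3LYP-D3(BJ)/def2-SVP in the gas phase. The step as a whole comes with a 22.2 kcal/mol reaction energy in electronic energy between the minima at the two ends of the path at B3LYP-D3(BJ)/def2-SVP in the gas phase. What does the dispersion term contribute? At B3LYP-D3(BJ)/def2-SVP, in electronic energy, the D3(BJ) dispersion term moves the barrier, counted from the minimum at the reactant end of the path, by 0.0 kcal/mol, which counts as about the same.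

The dispersion term is now left off, and the basis set stays. Single points on those geometries give a barrier of 72.1 kcal/mol in electronic energy above the minimum at the reactant end of the path at B3LYP/def2-SVP//B3LYP-D3(BJ)/def2-SVP in the gas phase. For the step as a whole they return a 21.2 kcal/mol reaction energy in electronic energy between the minima at the two ends of the path at B3LYP/def2-SVP//B3LYP-D3(BJ)/def2-SVP in the gas phase.

The two remaining levels differ from the level of the optimisation in both functional and basis set. Single points on the same geometries give a barrier of 76.3 kcal/mol in electronic energy above the minimum at the reactant end of the path at M06-2X/def2-TZVP//B3LYP-D3(BJ)/def2-SVP in the gas phase. The step as a whole comes with a 21.0 kcal/mol reaction energy in electronic energy between the minima at the two ends of the path at M06-2X/def2-TZVP//B3LYP-D3(BJ)/def2-SVP in the gas phase. Set against B3LYP-D3(BJ)/def2-SVP, M06-2X/def2-TZVP//B3LYP-D3(BJ)/def2-SVP raises the barrier, counted from the minimum at the reactant end of the path, by 4.2 kcal/mol, both in electronic energy in the gas phase.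

One level remains. Single points on those geometries give a barrier of 75.1 kcal/mol in electronic energy above the minimum at the reactant end of the path at ωB97M-V/def2-TZVP//B3LYP-D3(BJ)/def2-SVP in the gas phase. The step as a whole comes with a 20.8 kcal/mol reaction energy in electronic energy between the minima at the two ends of the path at ωB97M-V/def2-TZVP//B3LYP-D3(BJ)/def2-SVP in the gas phase. Set against B3LYP-D3(BJ)/def2-SVP, ωB97M-V/def2-TZVP//B3LYP-D3(BJ)/def2-SVP raises the barrier, counted from the minimum at the reactant end of the path, by 3.0 kcal/mol, both in electronic energy in the gas phase.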